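The reaction as drawn is `COC(OC)[C:10](/[CH:1]=[CH:9]\[CH:7]=[CH:2]/[CH:11]=[CH2:8])=[CH2:4]>>COC(OC)/[C:10]1=[CH:1]/[CH:9]=[CH:7]\[CH:2]=[CH:11]/[CH2:8][CH2:4]1`. The chain carries one substituent, a dimethoxymethyl group, and it stands on C10, the carbon next to the methylene end C4. The opposite terminus, C8, is a methylene end attached to C11 and has no group of its own. Both termini carry two hydrogens, and C10 carries none. The product `COC(OC)/[C:10]1=[CH:1]/[CH:9]=[CH:7]\[CH:2]=[CH:11]/[CH2:8][CH2:4]1` has an eight-membered ring. In that ring the dimethoxymethyl group stays on C10, now a ring atom.

Setting the two drawings side by side, C8-C4 forms. C10-C4 drops to a single bond, as do C9-C1, C2-C7 and C8-C11. C1-C10, C7-C9 and C11-C2 each rise to a double bond. The step drawn here, read from left to right, is an 8 pi electrocyclic ring closure of an octatetraene. The barrier is counted from the lowest conformer of the tetraene; the reactant end of the computed path is a coiled form of the chain that lies above that conformer, so a height counted from that end is smaller and is not the barrier of the reaction.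

Several questions are open. How far apart are the two termini at the saddle point, and how much of the new bond exists there? How far have the bonds along the chain shifted? Does charge collect on either terminus? How high is the climb, and where does the step end?

The charges are IAO charges and the bond orders are of Wiberg's kind, in the IAO basis, at B3LYP-D3(BJ)/def2-SVP. The forming bond shows a C8-C4 distance of 2.35 Å at the transition state and ends with a C8-C4 distance of 1.53 Å at the product end of the path. The same bond has a C8-C4 bond order of 0.28 at the transition state, and C8-C4 has covered 24% of the way to its product bond order. Among the bonds that become single, the C10 side of the chain shows a C10-C4 bond order of 1.54 and a C9-C1 bond order of 1.53. On the C11 side stand a C2-C7 bond order of 1.52 and a C8-C11 bond order of 1.57. Among those that become double, the chain shows a C1-C10 bond order of 1.29, a C7-C9 bond order of 1.32 and a C11-C2 bond order of 1.32. On this evidence, the transition state is early.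

Turning to the two termini, the unsubstituted end has a charge of -0.26 e on C8 at the reactant end of the path and a charge of -0.25 e on C8 at the transition state. The end beside the dimethoxymethyl group has a charge of -0.25 e on C4 at the reactant end of the path and a charge of -0.24 e on C4 at the transition state.

The remaining questions concern energy. Here, unless something else is named, an energy here is an electronic energy at ωB97M-V/def2-TZVP on geometries from B3LYP-D3(BJ)/def2-SVP in the gas phase and a barrier is counted from the reactant at its lowest located minimum. The climb to the saddle point comes out as a barrier that comes to 12.8 kcal/mol above the reactant at its lowest located minimum, in electronic energy at ωB97M-V/def2-TZVP//B3LYP-D3(BJ)/def2-SVP in the gas phase. The eight-membered ring then stands at the end of the step, with a reaction energy that comes to -16.7 kcal/mol between the reactant and the product, each at its lowest located minimum, in electronic energy at ωB97M-V/def2-TZVP//B3LYP-D3(BJ)/def2-SVP in the gas phase.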